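The drawn structures come first: `COc1cc(C)cc2cc(-c3cn(c4c3c(ncn4)N)[C@@H]3CN(CC3)C([C:4]#[CH:7])=O)sc12.[N+:8](=[N-:3])=[N:5]c1ccc(OC)cc1>>c1nc(c2c(n([C@@H]3CN(C(=O)[c:4]4[n:3][n:8][n:5](-c5ccc(OC)cc5)[cH:7]4)CC3)cc2-c2cc3cc(cc(c3s2)OC)C)n1)N`. The substrate carries its triple bond between C4 and C7. C7 bears the terminal hydrogen, and C4 bears the amide carbonyl group. In the anisyl azide, N5 sits on the methoxy-substituted ring, N8 is the central nitrogen and N3 is the terminal one. In the product, C7-N5 and C4-N3 are new bonds, and C7, C4, N3, N8 and N5 make up one ring. The reaction is a cycloaddition of an azide to a terminal alkyne that gives the 1,4-triazole.

What can be reasoned from these structures? The forecaster was shown the drawings, the changing bonds, the method and what was asked, and no number.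

The forecaster reasoned that the amide carbonyl would polarise the triple bond and make C7 the electrophilic site. It reasoned that the para-methoxy group would push electron density into the azide, so that the azide would act as the donor and the alkyne as the acceptor. That pairing should lower the barrier somewhat. The forecaster judged an amide to be a weaker acceptor than an ester. It expected the azide to bend and lose its linear conjugation, which would keep the distortion cost high. The forecaster reasoned that counting from a bound pair would add to the barrier, because the contact between the partners would be lost. It concluded with one figure for the barrier.

Which new bond should be the shorter at the saddle point? The forecaster reasoned that the substituted nitrogen N5 would carry the largest coefficient for attack on C7. It expected C7-N5 to be the shorter of the two, and C4-N3, at the carbon bearing the carbonyl group, to be the longer.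

How high is the barrier? Both energies and geometries were produced by OrbMol v2, a neural network potential. The potential aims to copy ωB97M-V with def2-TZVPD. Geometries and energies both carry a correction from a small network taught on related steps at the potential's target DFT level. Barriers count from the partners' complex, as gas-phase electronic energy. Reactants and product differ by a -69.0 kcal/mol reaction energy between the path's two minima. The reactants face an activation barrier of 24.4 kcal/mol. The blind forecast of 19.0 kcal/mol for the barrier lies 5.4 kcal/mol under the calculated value. A single conformer and arrangement of the partners was followed, and a lower one is not ruled out.

What do the bonds look like at the saddle point? Wiberg bond orders and charges are from GFN2-xTB. The new bonds show a bond order of 0.26 for C7-N5 at the saddle point and a bond order of 0.23 for C4-N3. Within the two partners, the calculation finds a bond order of 2.57 for C7-C4, a bond order of 1.44 for N5-N8 and a bond order of 2.11 for N8-N3.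

How long are the new bonds? The ring of the product has C7-N5 measuring 1.34 Å at the end of the path and a C4-N3 distance of 1.36 Å at the product end. The optimised saddle point shows C7-N5 at 2.09 Å. The forecast of 2.07 Å for C7-N5 is 0.02 Å shorter than the calculated value. The other new bond shows a C4-N3 separation of 2.21 Å at the transition state. The guess of 2.28 Å for C4-N3 is 0.07 Å longer than the calculated value.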